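What barrier does the calculation give for the step `C[CH:9]=[C:2]=O.CCO[CH:8]=[CH2:6]>>CCO[C@@H:8]1[C:2](=O)[C@@H:9](C)[CH2:6]1`, and what does that step say for a next one of its class?

The step drawn here, read from left to right, is a [2+2] cycloaddition of a ketene with an alkene to a cyclobutanone.

Two bonds have to be made and none has to be broken: C9-C6 forms, and C2-C8 forms. C9-C2 drops to a single bond, and C8-C6 drops to a single bond.

The two reactants are methylketene, `C[CH:9]=[C:2]=O`, and ethyl vinyl ether, `CCO[CH:8]=[CH2:6]`. In methylketene, C2 stands between C9 and the oxygen and has a double bond to each, and it carries no hydrogen. C9 bears the methyl group and one hydrogen. In the ether, C8 and C6 are the two carbons of the vinyl group. C8 bears the ethoxy group, through its oxygen, and one hydrogen. C6 is the methylene end and bears two hydrogens. Each new bond joins one carbon of the ketene to one carbon of the vinyl group: the methyl-bearing C9 is bonded to the methylene end C6, and C2 is bonded to the ethoxy-bearing C8. The carbon-oxygen double bond at C2 stays as drawn, and neither the methyl group nor the ethyl group has a bond that changes.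

The product, `CCO[C@@H:8]1[C:2](=O)[C@@H:9](C)[CH2:6]1`, has one new ring of four carbons, C2, C9, C6 and C8. In it, C2 is a ring ketone carbon and C6 a ring methylene between C9 and C8. C8 and C9 are new stereocentres, each drawn with a defined configuration.

Gas phase, electronic energies, barriers from the separated molecules; the geometries come from B3LYP-D3(BJ)/def2-SVP. +4.8 kcal/mol: by so much this step's barrier moves from B3LYP-D3(BJ)/def2-SVP, 23.6 kcal/mol, to ωB97M-V/def2-TZVP, 28.4 kcal/mol. Of its class 87 steps are computed alike: for them that move has a median of +5.5 kcal/mol, and eight of ten lie between +4.8 kcal/mol and +6.7 kcal/mol: this step lies at the lower edge of that span. What to allow for on a next step of this class computed alike: 1.2 kcal/mol around the barrier at B3LYP-D3(BJ)/def2-SVP with the class's median added, as in eight of ten or more of these steps. For this step the sum is 29.1 kcal/mol and the barrier at ωB97M-V/def2-TZVP 28.4 kcal/mol: 0.7 kcal/mol apart, within the allowance; without the median added the miss is 4.8 kcal/mol; this step is one of the 87 steps counted.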